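The forecaster thought first of a ring closure within a single chain. In `C[C:2](C)=[CH:6][N:9]=[C:7]=O` the atoms C2, C6, N9 and C7 stand in a row: C2 carries two methyl groups and is joined to C6 by a double bond, C6 is joined to N9 by a single bond, and N9 is joined by a double bond to C7, which also bears the oxygen. The product `C[C:2]1(C)[C:7](=O)[N:9]=[CH:6]1` holds these four atoms in one ring. C2-C7 forms as the only new bond. C2-C6 drops to a single bond, C6-N9 rises to a double bond, and N9-C7 drops to a single bond.

The forecaster reasoned that the two methyl groups would make C2 nucleophilic (probably a mistake, as they push π density toward C6, and it is N9 that donates toward C2), and it reasoned that this polarity would suit an attack on C7. It mistakenly thought that the same groups would bring the two chain ends closer, an effect that needs them on a carbon between the ends and not on the end carbon C2 itself. Against this, the forecaster argued that closing a small ring from an open conjugated chain would be costly. It reasoned that the chain would have to twist out of conjugation and that the cumulated unit would have to bend at C7. The forecaster concluded that the transition state should look like the product, with the new bond already developed. For the new bond it expected a long but committed contact. The forecaster weighed the expected cost of the closure against the expected help of the polarity, and it guessed the barrier from that balance.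

The geometry comes next. In the calculation the reacting atoms form a ring of four atoms at the saddle point, and the path has a single stage. The calculation gives a C2-C7 distance of 2.01 Å at the transition state, against a C2-C7 distance of 1.57 Å at the product end of the path.

How far the electrons have moved is a question for bond orders and charges; bond orders are Wiberg bond orders in the IAO basis and charges are IAO charges, at B3LYP-D3(BJ)/def2-SVP. The calculation gives a C2-C7 bond order of 0.43 at the transition state, and C2-C7 has made 45% of its change in bond order. Along the rest of the ring it finds a C2-C6 bond order of 1.29, a C6-N9 bond order of 1.41 and an N9-C7 bond order of 1.34. The polarity of the two ends can be read from the charges. The calculation puts 0.02 e on C2 at the reactant end of the path and 0.49 e on C7. At the saddle point it puts -0.07 e on C2 at the transition state and 0.47 e on C7.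

The energies remain, and for these barriers are counted from the minimum at the reactant end of the path; unless something else is named they are given in electronic energy, in the gas phase, at ωB97M-V/def2-TZVP//B3LYP-D3(BJ)/def2-SVP. The calculation yields a barrier of 47.4 kcal/mol in electronic energy above the minimum at the reactant end of the path at ωB97M-V/def2-TZVP//B3LYP-D3(BJ)/def2-SVP in the gas phase. For the whole step it yields a reaction energy of 19.4 kcal/mol in electronic energy between the minima at the two ends of the path at ωB97M-V/def2-TZVP//B3LYP-D3(BJ)/def2-SVP in the gas phase.

The verdicts can now be taken item by item. On the height of the climb, the blind forecast of 38.0 kcal/mol for the barrier in electronic energy above the minimum at the reactant end of the path at ωB97M-V/def2-TZVP//B3LYP-D3(BJ)/def2-SVP in the gas phase came out 9.4 kcal/mol too low. On the place of the saddle point along the path, the blind forecast that the transition state would be late does not hold: the transition state is central. On the new bond, the blind forecast of 2.05 Å for C2-C7 at the transition state came out 0.04 Å too long, which counts as a hit.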